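Given `CC(=O)/[CH:1]=[N+:4](/C)[O-:3].COC(=O)[CH:2]=[CH2:7]>>COC(=O)[C@@H:2]1[O:3][N:4](C)[C@@H:1](C(C)=O)[CH2:7]1`, which bonds are made and changed in this step, and what barrier does it have?

As drawn, from left to right, this step is a 1,3-dipolar cycloaddition of a nitrone to an alkene.

The bonds to be made are C1-C7 and O3-C2. C1-C7 joins a carbon of the nitrone to a carbon of the alkene, and O3-C2 joins the oxygen of the nitrone to the other alkene carbon. No bond breaks outright in the drawn change. C1-N4 drops to a single bond, and C7-C2 drops to a single bond. N4 and O3 stay joined, drawn with a single line on both sides of the arrow.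

The nitrone `CC(=O)/[CH:1]=[N+:4](/C)[O-:3]` has a double bond between C1 and N4. C1 bears one hydrogen and an acetyl group, whose carbonyl carbon stands directly on C1. N4 bears a methyl group and O3, with a formal positive charge on N4 and a formal negative charge on O3. The alkene `COC(=O)[CH:2]=[CH2:7]` is methyl acrylate: C2 bears one hydrogen and the methyl ester group, and C7 is an unsubstituted methylene end. As drawn, the ester-bearing carbon receives the oxygen, and the methylene end receives the acetyl-bearing carbon.

At the saddle point the reacting atoms C1, N4, O3, C2 and C7 form a ring of five atoms, and the transition state is endo.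

The product `COC(=O)[C@H:2]1[CH2:7][C@H:1](C(C)=O)[N:4](C)[O:3]1` holds a new five-membered ring closed by C1-C7 and O3-C2. In it, C1 bears the acetyl group and C2 the ester group, each with one hydrogen, C7 is a ring methylene, and N4 is a neutral ring nitrogen that keeps its methyl group.

Electronic energies in the gas phase, barriers from the separated molecules; both levels on geometries from B3LYP-D3(BJ)/def2-SVP.

This step's barrier is 9.8 kcal/mol at M06-2X/def2-TZVP and 8.7 kcal/mol at ωB97M-V/def2-TZVP: it moves by -1.1 kcal/mol.

Among the 299 steps of its class computed alike the median move is -0.7 kcal/mol; between -1.3 kcal/mol and -0.2 kcal/mol lie eight of ten: this step lies inside that span.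

A next step of this class computed alike: its barrier at M06-2X/def2-TZVP plus the class's median, give or take 0.6 kcal/mol, is what to expect at ωB97M-V/def2-TZVP: it held in eight of ten or more of these steps.

Held against this step: the sum, 9.1 kcal/mol, lies 0.4 kcal/mol from the barrier at ωB97M-V/def2-TZVP, 8.7 kcal/mol: inside the allowance.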